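`COC(=O)[C:4]1=[C:1](c2ccco2)[CH2:9][C:2](=O)[O:5][CH2:6]1`

Read from the drawing, the reacting atoms carry a methyl ester group on C4 and a furan ring on C1, the furan joined through the carbon next to its oxygen: `COC(=O)[C:4]1=[C:1](c2ccco2)[CH2:9][C:2](=O)[O:5][CH2:6]1>>COC(=O)[C:4]([C:1](c1ccco1)=[CH2:9])=[CH2:6].O=[C:2]=[O:5]`.

As drawn, from left to right, this step is a retro-hetero-Diels-Alder loss of carbon dioxide from a 3,6-dihydro-2-pyranone to a diene.

What is the reactant? It is a six-membered lactone whose ring runs C4, C1, C9, C2, O5, C6 and back to C4. C1-C4 is the one double bond of that ring. C9 and C6 are methylene carbons: C9 stands between C1 and the carbonyl carbon C2, and C6 stands between C4 and the ring oxygen O5.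

Which bonds break? Two do, C9-C2 and C6-O5. They cut the ring at both ends of the C2-O5 link, parting C2, O5 and the carbonyl oxygen on C2 from the four carbons C9, C1, C4 and C6.

What becomes of the bonds between the atoms that remain joined? Among the four carbons, C9-C1 rises to a double bond and C4-C6 rises to a double bond, while C1-C4 drops to a single bond. In the other fragment, O5-C2 rises to a double bond.

What are the products? The four carbons form an open-chain diene with methylene ends at C9 and C6. C2 and its two oxygens form carbon dioxide, with O5 as one of those oxygens.

The barriers told here are electronic energies, all at B3LYP-D3(BJ)/def2-SVP; each barrier stands above the reactant at its lowest located minimum; every structure stays as optimised in the gas phase; a solvent model changes the energy alone. This step's barrier stands at 41.4 kcal/mol in the gas phase and at 36.4 kcal/mol in a conductor-like polarizable continuum model of acetonitrile: a change of -5.0 kcal/mol. Among the steps counted for the class, 493 in all, the median shift of the barrier is -2.4 kcal/mol; eight of ten lie between -4.2 kcal/mol and -0.8 kcal/mol; this step, itself counted, lies below that span. Turning to a further step of this class, the barrier in the gas phase less 2.4 kcal/mol serves as the estimate of the one in the conductor-like model of acetonitrile, plus or minus 1.8 kcal/mol, the farthest that the span runs from its median; that margin is on the change of medium alone; at 1.8 kcal/mol the margin is over half of the median's 2.4 kcal/mol: the rule says which way the barrier shifts rather than how far. This step's barrier by the rule is 41.4 kcal/mol less 2.4 kcal/mol, which is 39.0 kcal/mol, beside 36.4 kcal/mol computed in the conductor-like model of acetonitrile; the two lie 2.6 kcal/mol apart, outside the margin; without the 2.4 kcal/mol of the rule the gap is 5.0 kcal/mol.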